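Start at the chlorine end of `[cH:3]1[c:7]([c:5]2c(OCCO2)cc1)-[n:6]1[c:2](nn[c:4]1[S:9]CC(=O)Nc1ccccc1Cl)[CH3:1]`, molecule A. A benzene ring with one chlorine carries an amide nitrogen, the carbonyl carbon leads on to a methylene group, and that group leads to S9. S9 sits on C4 of a five-membered ring with three nitrogens. Walk round that ring to N6 and the moving part is there: N6-C7, the bond out to a benzene ring fused to a six-membered ring with two oxygens.

Now the other drawing, `[CH3:10][c:14]1[c:13](-[n:12]2[c:11]([nH]c3[c:15]2[cH:19]cc(c3)C(=O)O)=[S:18])[cH:16]c2C(C)(CCC(c2c1)(C)C)C`, molecule B, read from its saturated six-membered ring with four methyl groups. Cross the fused benzene ring to C13 and step over to N12, which belongs to a five-membered ring. That ring is fused to a second benzene ring, and this one holds a carboxylic acid group. The moving part is N12-C13.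

Each shows a rotation about the bond between two aromatic rings, through the flat form. Both drawings stay the same from start to end, with no bond made or broken. What is alike at the moving part: in each, a nitrogen of a five-membered ring is joined to a carbon of a benzene ring.

The neural network potential OrbMol v2 produced both energies and geometries. What differs there: molecule A has its fused ring on the benzene side of the axis, and molecule B has it on the five-membered side. S9 links a ring to a chain by single bonds, while S18 is doubly bonded to C11 and ends there.

These molecules differ in more than the groups next to the axis. Now molecule A on its own, atom by atom around the axis. Of the four atoms beside the axis of molecule A, C2 bears a methyl group, C4 bears a sulfur substituent, C5 belongs to a fused ring and C3 bears a hydrogen. In the flat form of molecule A C2 lines up with C3, and C4 with C5. Next, the angles. Before the turn the twist of one ring against the other of molecule A is about 70°, at the saddle point 4°, after the turn about 60°. A turn about C4-S9 of molecule A comes with the motion. At the transition state, where C2 of molecule A meets C3, H1···H3 is down to 1.91 Å. Then the energies.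

Values are gas-phase electronic energy, measured from the first minimum. The path passes through a saddle point 24.9 kcal/mol above the start for molecule A. Each barrier comes from one starting conformer only. Counted from the start, the final form of molecule A is 3.2 kcal/mol higher. A note on the numbers before moving on. The potential was trained to match ωB97M-V in def2-TZVPD. Molecule B gets the same walk around its axis.

Around N12-C13 of molecule B, C14 bears a methyl group, C16 bears a hydrogen, C15 belongs to a fused ring and C11 bears a sulfur substituent. At the transition state C15 of molecule B faces C16 and C11 faces C14. Same three stops here. Before the turn the twist about N12-C13 of molecule B is about 80°, at the transition state 7°, after the turn about 80°. At the transition state the dihedral angle C15-N12-C13-C14 of molecule B comes to -178°. N12-C13 of molecule B is 1.43 Å before the turn, 1.45 Å at the transition state and 1.43 Å after the turn. Before the turn the angle N12-C13-C14 of molecule B is 120°, at the transition state 128°, after the turn 120°. On the edge where C15 of molecule B faces C16, the closest contact at the saddle point is H19···H16 at 1.88 Å. At the transition state, where C11 of molecule B meets C14, S18···H10 is down to 2.65 Å. The path here runs over a 31.4 kcal/mol barrier for molecule B. The end minus the start of molecule B is 0.0 kcal/mol, too little to call one the lower.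

Each molecule has a single computed transition state here, and more may exist. Now I put the two paths next to each other. Molecule A passes over a barrier 6.5 kcal/mol lower than that of molecule B.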